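Start with what sits on the reacting atoms. In `CC[C:6]#[N+:7][O-:8]`, C6 carries an ethyl group and is triply bonded to N7, and N7 bears O8, with the formal plus charge on N7 and the formal minus charge on O8. In `C/[CH:2]=[N:5]/C`, C2 carries a methyl group and one hydrogen, N5 carries a methyl group, and a double bond links C2 and N5. Written out, the step is `CC[C:6]#[N+:7][O-:8].C/[CH:2]=[N:5]/C>>CC[C:6]1=[N:7][O:8][C@@H:2](C)[N:5]1C`. As drawn, from left to right, this step is a 1,3-dipolar cycloaddition of a nitrile oxide to an imine.

Reading the drawing as I would any planned step, I look at what ends up attached to what. Two bonds form, C6-N5 and O8-C2. N5-C2 drops to a single bond. The ring in `CC[C:6]1=[N:7][O:8][C@@H:2](C)[N:5]1C` has five members: C6, N7, O8, C2 and N5. The ethyl group stays on C6, and a double bond remains between C6 and N7. O8 now stands between N7 and C2, and N5 carries three carbons: C6, C2 and its own methyl group.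

Two conventions apply from here on. The level is B3LYP-D3(BJ)/def2-SVP in the gas phase, the energies are given in electronic energy and a barrier is counted from the complex of the two partners, unless something else is named. The bond orders are of Wiberg's kind, in the IAO basis.

Take the pair C6 and N5 and the pair O8 and C2, and keep an eye on both along the path. 2% into the stretch of the path in which the bonds change, the electronic energy at B3LYP-D3(BJ)/def2-SVP in the gas phase stands at 9.5 kcal/mol above the complex of the two partners; C6-N5 is 2.39 Å long (bond order 0.07), O8-C2 is 2.61 Å long (0.05).

How high is the top of the climb? The climb comes out as a barrier of 15.2 kcal/mol at B3LYP-D3(BJ)/def2-SVP in the gas phase, in electronic energy, above the complex of the two partners. Beside it stands a barrier of 16.5 kcal/mol at ωB97M-V/def2-TZVP//B3LYP-D3(BJ)/def2-SVP in the gas phase, in electronic energy, above the complex of the two partners.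

Where on the path does that transition state lie? The transition state lies at 22% of the stretch of the path in which the bonds change. How far have the two new bonds come there? The two forming bonds have made 24% of their change in bond order at the transition state, on average: by that measure (under 40% early, over 60% late) it is early; where it lies on the way, in per cent of the stretch, is another measure. The path has a single stage.

Do C6-N5 and O8-C2 form together, or one after the other? Along the path O8-C2 lags behind C6-N5. In terms of the path, C6-N5 reaches half of its change at 32% of the stretch of the path in which the bonds change, and O8-C2 reaches half of its change at 56% of that stretch.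

Now return to C6-N5 and O8-C2 further down the path, with the ring closing on O8 and C2. 74% into the stretch of the path in which the bonds change, the electronic energy at B3LYP-D3(BJ)/def2-SVP in the gas phase stands at 18.5 kcal/mol below the complex of the two partners; C6-N5 is 1.45 Å long (bond order 0.98), O8-C2 is 1.69 Å long (0.74). At 74% of that stretch the path is not yet at its end: the energy there lies 13.9 kcal/mol above the minimum at the product end of the path. The calculation gives a -32.4 kcal/mol reaction energy at B3LYP-D3(BJ)/def2-SVP in the gas phase, in electronic energy, between the minima at the two ends of the path.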